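Right. I start at the reactant end, where two molecules stand side by side in the drawing. The reaction as drawn is `[CH2:5]=[NH+:7][CH2-:3].Fc1ccc(C[C:2]#[CH:9])cc1>>Fc1ccc(C[C:2]2=[CH:9][CH2:5][NH:7][CH2:3]2)cc1`. The step drawn here, read from left to right, is a 1,3-dipolar cycloaddition of an azomethine ylide to an alkyne.

The ylide comes next. With labels it is `[CH2:5]=[NH+:7][CH2-:3]`. C5 is a methylene end, double-bonded to N7. N7 carries the positive charge and one hydrogen. C3 is the other methylene end, singly bonded to N7, and it carries the negative charge. So C5, N7 and C3 make up a chain with a carbon at each end.

Now the alkyne: `Fc1ccc(C[C:2]#[CH:9])cc1`. C9 is the terminal carbon and holds one hydrogen. C2 is the inner carbon of the triple bond. C2 bears a methylene group, and that group leads to a benzene ring with fluorine para to it.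

The product, with labels, is `Fc1ccc(C[C:2]2=[CH:9][CH2:5][NH:7][CH2:3]2)cc1`. I count its new ring. It has five members: one nitrogen and four carbons. Walking round it from C2, I meet C9, C5, N7 and C3, and then I am back at C2.

Two bonds form: C5-C9 and C3-C2. C5-N7 drops to a single bond. C9-C2 is drawn triple on the left and double on the right. That is my list.

I fix my terms now. Here the level is B3LYP-D3(BJ)/def2-SVP in the gas phase, energies are told in electronic energy and a barrier is measured from the complex of the two partners, save where something else is named. The charges are IAO charges and the bond orders are of Wiberg's kind, in the IAO basis.

I look at the atom pairs C5 and C9, C3 and C2. The point at 1% of the stretch of the path in which the bonds change has an electronic energy at B3LYP-D3(BJ)/def2-SVP in the gas phase of 4.0 kcal/mol above the complex of the two partners, with 2.88 Å for C5-C9 (bond order 0.06), 2.88 Å for C3-C2 (0.05).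

How high is the climb? In the calculation the climb comes out as a barrier that comes to 6.6 kcal/mol above the complex of the two partners, in electronic energy at B3LYP-D3(BJ)/def2-SVP in the gas phase. Beside it the calculation also has a barrier that comes to 7.3 kcal/mol above the complex of the two partners, in electronic energy at ωB97M-V/def2-TZVP//B3LYP-D3(BJ)/def2-SVP in the gas phase.

Where does the transition state lie? 30% of the stretch of the path in which the bonds change lies before the transition state. At the transition state the two forming bonds stand, on average, at 20% of their change in bond order; under 40% counts as early and over 60% as late, so it is early; the per cent of the stretch measures something else, the place on the way.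

Which of C5-C9 and C3-C2 has come further there? At the transition state, C5-C9 and C3-C2 are about equally far along.

Do the two bonds change together or one after the other? Along the path C5-C9 and C3-C2 change together.

I check each bond in turn. C5-C9 has made half of its change by 52% of the stretch of the path in which the bonds change, and C3-C2 has made half of its change by 53% of that stretch. The path has a single stage.

Now I go back to C5-C9 and C3-C2. The point at 76% of the stretch of the path in which the bonds change has an electronic energy at B3LYP-D3(BJ)/def2-SVP in the gas phase of 29.7 kcal/mol below the complex of the two partners, with 1.95 Å for C5-C9 (bond order 0.80), 1.89 Å for C3-C2 (0.80). The path goes on beyond the point at 76% of that stretch: the energy there is still 46.3 kcal/mol above the minimum at the product end of the path. The calculation finds a reaction energy of -76.0 kcal/mol between the minima at the two ends of the path, in electronic energy at B3LYP-D3(BJ)/def2-SVP in the gas phase.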